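What has to be made and what has to be broken in `CC[C:3](CC)=[O+:1][O-:4]>>CC[C:3]1(CC)[O:1][O:4]1`?

C3-O4 has to form, and C3-O1 drops to a single bond; no bond is lost outright as drawn. As drawn, from left to right, this step is a closure of a carbonyl oxide to a dioxirane. On the left stands an open three-atom unit. C3 is double-bonded to O1, and O1 is single-bonded to the terminal oxygen O4. O1 carries a formal positive charge and O4 a formal negative charge. C3 bears two ethyl groups and no hydrogen. On the right stands a neutral molecule, a three-membered ring made of one carbon and two oxygens, with two ethyl groups on its carbon. Neither O1 nor O4 carries a formal charge there, and each has two single bonds. C3 now has four single bonds, two to oxygen and two to the ethyl groups.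

All energies are electronic energies in the gas phase; reaction energies are differences between the reactant and the product, each at its lowest located minimum; both levels are run on one set of geometries, from B3LYP-D3(BJ)/def2-SVP. From B3LYP-D3(BJ)/def2-SVP to ωB97M-V/def2-TZVP this step's reaction energy goes from -19.1 kcal/mol to -23.2 kcal/mol: the reaction energy shifts by -4.1 kcal/mol. In this class, with 32 steps counted, the same change of level shifts the reaction energy by -4.6 kcal/mol in the median, by -5.9 kcal/mol to -3.8 kcal/mol in eight of ten; this step is among those counted and lies inside that span. On a further step of the class, the class's rule gives that step's reaction energy at ωB97M-V/def2-TZVP as the one at B3LYP-D3(BJ)/def2-SVP less 4.6 kcal/mol, usually to within 1.3 kcal/mol, as far as that span reaches from the median; such a margin covers the move from one level to the other and says nothing of the error left at the second. On this step: -19.1 kcal/mol less 4.6 kcal/mol gives -23.7 kcal/mol; the calculation at ωB97M-V/def2-TZVP has -23.2 kcal/mol, a gap of 0.5 kcal/mol, inside the margin; if the 4.6 kcal/mol is left out, the gap comes to 4.1 kcal/mol.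

How often such an estimate holds was counted on some computed cases of the class; for further cases it may hold less often.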